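Which groups sit on the reacting atoms of `C[O:8][C:7][CH2:1]c1ncco1>>C[O:8]/[CH:7]=[CH:1]/c1ncco1`? On the left, C7 is the carbene carbon and bears no hydrogen. Its two neighbours are O8, which carries a methyl group, and C1. C1 is a methylene carbon with H1, a second hydrogen and an oxazole ring as its substituents. The step drawn here, read from left to right, is a 1,2-shift of hydrogen in a singlet carbene.

What is the ring attached through? The oxazole ring has five atoms, and its attachment point is the ring carbon that stands between the ring nitrogen and the ring oxygen.

What is the molecule on the right? It is an enol ether. C7 carries O8, the former H1 and C1, and C1 carries one hydrogen and the oxazole ring.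

Which bonds differ between the two sides? H1-C7 is new on the product side and H1-C1 is gone. C1-C7 rises to a double bond.

Reaction energies are differences between the reactant and the product, each at its lowest located minimum; electronic energies in the gas phase are used throughout; the two levels differ in how the energy is computed, not in the structures: the geometries are those of B3LYP-D3(BJ)/def2-SVP. The reaction energy of this step is -58.0 kcal/mol at B3LYP-D3(BJ)/def2-SVP, -55.6 kcal/mol at B3LYP-D3(BJ)/def2-TZVP, a shift of +2.4 kcal/mol. Over 117 counted steps of this class, the shift has a median of +1.5 kcal/mol, eight of ten from +0.7 kcal/mol to +2.2 kcal/mol; this step is among those counted and lies over that span. As to a further step of the class, the reaction energy at B3LYP-D3(BJ)/def2-TZVP is estimated as the one at B3LYP-D3(BJ)/def2-SVP plus 1.5 kcal/mol, with a margin of 0.8 kcal/mol, as far as that span reaches from the median; what the margin covers is the shift's spread among the counted steps, not the error of either level. On this step: -58.0 kcal/mol plus 1.5 kcal/mol gives -56.5 kcal/mol, where B3LYP-D3(BJ)/def2-TZVP gives -55.6 kcal/mol; the two values lie 0.9 kcal/mol apart, outside the margin.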